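Which bonds have to be made and broken, and between which labelled atoms? You read them off the reaction: `CC(C)C[C@@:6]1(C)[CH:5]=[CH:9][O:2]1>>CC(C)C/[C:6](C)=[CH:5]/[CH:9]=[O:2]`. As drawn, from left to right, this step is a four-electron ring opening of a 2H-oxete. You start from a four-membered ring of O2, C9, C5 and C6, with a double bond between C5 and C9. What happens at O2-C6? That bond breaks, and the ring opens there. C9-C5 drops to a single bond. O2-C9 rises to a double bond, and C5-C6 rises to a double bond. What do you get? An open-chain unsaturated aldehyde, with O2 as the carbonyl oxygen on C9. What sits at the reacting atoms? C5 and C9 carry one hydrogen each. C6 carries a methyl group and an isobutyl group, and in the reactant it is a stereocentre. In the product, the drawing puts the isobutyl group across the C5-C6 double bond from C9. Every barrier here is an electronic energy at B3LYP-D3(BJ)/def2-SVP; every structure stays as optimised in the gas phase; a solvent model changes the energy alone; as its zero a barrier has the reactant at its lowest located minimum. This step's barrier stands at 22.2 kcal/mol in the gas phase and at 20.2 kcal/mol in a conductor-like polarizable continuum model of acetonitrile, and the shift is -2.0 kcal/mol. Across the 318 steps counted in this class, this change of medium moves the barrier by -1.7 kcal/mol in the median; -2.4 kcal/mol to -0.8 kcal/mol covers eight of ten steps; this step is one of the counted; it lies within that span. Turning to a further step of this class, the class's rule gives that step's barrier in the conductor-like model of acetonitrile as the one in the gas phase less 1.7 kcal/mol; the margin on that is 0.9 kcal/mol, the span's greatest distance from the median; the margin tells how well the one medium's barrier can stand in for the other's, nothing on the continuum model's accuracy; with 0.9 kcal/mol of margin on 1.7 kcal/mol, eight cases of ten share the sign of the shift, while its size runs from -2.4 kcal/mol to -0.8 kcal/mol. On the present step 22.2 kcal/mol less 1.7 kcal/mol comes out at 20.5 kcal/mol, beside 20.2 kcal/mol computed in the conductor-like model of acetonitrile, and that leaves 0.3 kcal/mol, inside the margin; had nothing been taken off, 2.0 kcal/mol would lie between the two.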